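`c1cc[n:7]cc1.CC[C@H](C)[CH2:5][Cl:2]`

We have two bonds to think about this morning: N7-C5 forms and C5-Cl2 breaks. The whole change, as we draw it on the board, is `c1cc[n:7]cc1.CC[C@H](C)[CH2:5][Cl:2]>>CC[C@H](C)[CH2:5][n+:7]1ccccc1.[Cl-:2]`. The step drawn here, read from left to right, is a Menshutkin-type alkylation of an azine at nitrogen by an alkyl halide.

Let us read the two molecules on the left, one atom at a time. One is a six-membered ring, `c1cc[n:7]cc1`, with five carbons and one nitrogen. That nitrogen is N7; it carries no hydrogen and no formal charge. The other molecule is an open chain, `CC[C@H](C)[CH2:5][Cl:2]`. At its end stands C5, a methylene carbon, and C5 holds Cl2. Cl2 has no other bond. The next carbon along is a stereocentre that bears a hydrogen, a methyl group and an ethyl group. None of its four bonds stands on our list of changes.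

Now the right-hand side. In `CC[C@H](C)[CH2:5][n+:7]1ccccc1` C5 is joined to N7, and the chain and the ring are both still in place. N7 now bears a positive formal charge. The other product is `[Cl-:2]`, with Cl2 as an anion bearing a negative formal charge. Two neutral molecules stand on the left, and a cation and an anion stand on the right. C5 is the atom to watch: it holds Cl2 on one side of the arrow and N7 on the other. Every other bond is drawn the same on both sides.

Numbers come next, and we fix their meaning here. The level is B3LYP-D3(BJ)/ma-def2-SVP (with p functions on hydrogen) in a conductor-like polarizable continuum model of acetonitrile and the energies are given in electronic energy, unless something else is named; a barrier is counted from the complex of the two partners; the geometries were optimised in that medium too. The bond orders are of Wiberg's kind, in the IAO basis and the charges are IAO charges.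

Now we walk the path from the reactant end, with our eyes on C5. The path runs in one stage. Where does the transition state lie? The transition state lies at 42% of the stretch of the path in which the bonds change. We read off the distances from C5 to N7 and to Cl2 there. At 42% of the stretch of the path in which the bonds change the electronic energy at B3LYP-D3(BJ)/ma-def2-SVP (with p functions on hydrogen) in a conductor-like polarizable continuum model of acetonitrile is 17.7 kcal/mol above the complex of the two partners, with N7-C5 at 2.23 Å (bond order 0.29), C5-Cl2 at 2.39 Å (0.44). How high is the barrier? For this step we write down a 17.7 kcal/mol barrier in electronic energy above the complex of the two partners at B3LYP-D3(BJ)/ma-def2-SVP (with p functions on hydrogen) in a conductor-like polarizable continuum model of acetonitrile. Beside it we write a 24.6 kcal/mol barrier in electronic energy above the complex of the two partners at ωB97M-V/def2-TZVP//B3LYP-D3(BJ)/ma-def2-SVP (with p functions on hydrogen) in a conductor-like polarizable continuum model of acetonitrile. How far through their change do the two bonds stand at the transition state? The two forming and breaking bonds have made 42% of their change in bond order at the transition state, on average: by that measure (under 40% early, over 60% late) it is central; where it lies on the way, in per cent of the stretch, is another measure.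

Then we return to the distances from C5, beyond the transition state. At 99% of the stretch of the path in which the bonds change the electronic energy at B3LYP-D3(BJ)/ma-def2-SVP (with p functions on hydrogen) in a conductor-like polarizable continuum model of acetonitrile is 4.8 kcal/mol below the complex of the two partners, with N7-C5 at 1.62 Å (bond order 0.86), C5-Cl2 at 2.96 Å (0.03). The point at 99% of that stretch is not the path's end: its energy stands 18.1 kcal/mol above the minimum at the product end of the path. The calculation gives a reaction energy of -22.9 kcal/mol in electronic energy between the minima at the two ends of the path at B3LYP-D3(BJ)/ma-def2-SVP (with p functions on hydrogen) in a conductor-like polarizable continuum model of acetonitrile. This step's reaction energy is better taken from ωB97M-V/def2-TZVP, which on the same geometries gives -15.5 kcal/mol.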